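Let us put the step on the board and read it slowly: `C[C:3](C)=[NH:6].C1[CH2:4][CH:9]1[OH:1]>>C[C:3](C)([NH2:6])[CH2:4]C[CH:9]=[O:1]`. On the left, C3 carries two methyl groups and a double bond to N6, and N6 carries one hydrogen. The second partner is a ring of three carbons. C9 is the ring carbon with the hydroxyl group, made up of O1 and H1, and C4 is a ring methylene joined to C9. The third ring carbon is a further methylene, which has no label. On the right the ring is gone, and a chain runs from C3 through C4 and that unlabelled methylene to C9. C3 still has its two methyl groups, and N6 now has the former H1 as well as its own hydrogen.

Reading across, C4-C3 forms and H1-N6 forms, while C9-C4 breaks and O1-H1 breaks. C9-O1 rises to a double bond and C3-N6 drops to a single bond. So two bonds form and two break. O1, H1, N6, C3, C4 and C9 are the reacting atoms, and at the transition state they form a ring of six atoms.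

What would one expect from these drawings alone? The forecaster pictured the three-membered ring as a masked carbon nucleophile. It reasoned that C9-C4 would carry electron density toward C3. The forecaster judged C3 a poor electrophile with two methyl groups beside it. It thought the passage of H1 from oxygen to nitrogen costly in itself. It argued that nothing polar would assist. The forecaster expected the barrier to carry all of these costs.

On the sequence, the forecaster reasoned that attack on C3 must lead. It argued that partial formation of C4-C3 would pull electron density out of C9-C4, so that the ring bond would lengthen only once the new bond had started. H1 should move to N6 as the nitrogen became basic. The forecaster concluded that the transition state would be late, because ring opening and the proton shift should lag. It expected a single stage and no hidden intermediate, since a zwitterion would find no stabilisation.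

Now to the calculation, and to two conventions for the board. For the energies, barriers are counted from the complex of the two partners; unless something else is named they are given in electronic energy, in the gas phase, at B3LYP-D3(BJ)/def2-SVP. For the bonds, the bond orders are of Wiberg's kind, in the IAO basis.

We walk the path from the reactant end. Look at H1 between O1 and N6, and at the gap between C4 and C3. 1% into the stretch of the path in which the bonds change, the electronic energy at B3LYP-D3(BJ)/def2-SVP in the gas phase stands at 13.6 kcal/mol above the complex of the two partners; C4-C3 is 2.63 Å long (bond order 0.03), H1-N6 is 1.58 Å long (0.19), C9-C4 is 1.56 Å long (0.92), O1-H1 is 0.99 Å long (0.69).

Where does the saddle sit on this stretch? The transition state lies at 32% of the stretch of the path in which the bonds change. The blind forecast that the transition state would be late does not hold: judged by how far the bond changes have come, the transition state is central.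

How high is that summit? The calculation comes to a barrier in electronic energy above the complex of the two partners at B3LYP-D3(BJ)/def2-SVP in the gas phase that comes to 33.7 kcal/mol. Beside it stands a barrier in electronic energy above the complex of the two partners at ωB97M-V/def2-TZVP//B3LYP-D3(BJ)/def2-SVP in the gas phase that comes to 38.4 kcal/mol. The blind forecast of 37.0 kcal/mol for the barrier in electronic energy above the complex of the two partners at B3LYP-D3(BJ)/def2-SVP in the gas phase was 3.3 kcal/mol too high.

And the shape of the profile as a whole? The blind forecast that the path would run in one stage holds: the path has a single stage.

Do the bonds move as one, or one after the other? Let us take the two bonds of the migrating hydrogen and set them beside the new carbon-carbon bond. Along the path C4-C3 lags behind H1-N6, and along the path O1-H1 changes before C4-C3. The midpoints of the changes give the same bonds a place on the stretch: H1-N6 reaches half of its change at 24% of the stretch of the path in which the bonds change, and C4-C3 reaches half of its change at 48% of that stretch. So the forecaster's guess that attack on C3 would run ahead of the proton shift does not hold. That leaves the two carbon-carbon bonds. The blind forecast that C4-C3 would change before C9-C4 along the path has the numbers leaning against it: the bond orders past the saddle put C9-C4 ahead, though the lead is not wide enough on every measure for a firm call.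

On the far side of the saddle we read the same four bonds again, with the energy beside them. 75% into the stretch of the path in which the bonds change, the electronic energy at B3LYP-D3(BJ)/def2-SVP in the gas phase stands at 15.6 kcal/mol above the complex of the two partners; C4-C3 is 2.06 Å long (bond order 0.73), H1-N6 is 1.02 Å long (0.86), C9-C4 is 2.21 Å long (0.11), O1-H1 is 1.85 Å long (0.05). At 75% of that stretch the path is not yet at its end: the energy there lies 38.6 kcal/mol above the minimum at the product end of the path. The step has a -23.0 kcal/mol reaction energy in electronic energy between the minima at the two ends of the path at B3LYP-D3(BJ)/def2-SVP in the gas phase.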